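What happens to the atoms in `Cl[C:8]#[N+:4][N-:1]c1ccccc1.FC(F)(F)C[C:7]#[CH:5]>>FC(F)(F)C[c:7]1[c:8](Cl)[n:4][n:1](-c2ccccc2)[cH:5]1`, and what do its two sides come to?

The ring of atoms in which the bonds change runs through N1, N4 and C8 of one molecule and through C7 and C5 of the other. The step drawn here, read from left to right, is a 1,3-dipolar cycloaddition of a nitrile imine to an alkyne.

Let us take the molecules one at a time. On the reactant side, the nitrile imine has C8, N4 and N1 in a row. Chlorine sits on C8, C8-N4 is drawn as a triple bond, N4 has a formal positive charge, N1 has a formal negative charge, and a phenyl ring sits on N1. Its partner is an alkyne with the triple bond C7-C5 at the end of its chain. C5 is a terminal carbon with one hydrogen, and C7 carries a methylene group that ends in a trifluoromethyl group.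

The product side holds one molecule, a pyrazole. Two bonds are new in it. C8-C7 forms between the chlorine-bearing carbon and the alkyne carbon with the methylene group, and N1-C5 forms between the phenyl-bearing nitrogen and the terminal carbon. No bond between labelled atoms is gone from the drawing. C8-N4 and C7-C5, triple on the reactant side, are ring bonds in the pyrazole, and N4-N1 is a ring bond there as well. The formal charges on N4 and N1 are absent from the product.

For both reaction energies the reactant side's energy is taken off the product side's: a difference between the separate, relaxed molecules of the two sides; the geometries, the harmonic frequencies and the energies all come from one level, B3LYP-D3(BJ)/def2-SVP in the gas phase; the class is one in which two molecules become one; free energies are for ideal gases at 298.15 K, each species at 1 atm. This step's reaction energy is -115.8 kcal/mol in electronic energy and -97.0 kcal/mol in free energy: a correction of +18.8 kcal/mol. +14.6 kcal/mol is the entropy term by itself: two freely moving molecules have become one, which trades translation and rotation for vibration; zero-point energy and thermal enthalpy make up the other +4.2 kcal/mol of the correction. Over 22,021 computed steps of every class in which two molecules become one (up to 28 non-hydrogen atoms), the median correction is +18.1 kcal/mol, four in five from +16.1 kcal/mol to +19.7 kcal/mol; for a similar step of a class not counted here: add 18.1 kcal/mol to its electronic reaction energy; margin 2.0 kcal/mol. The margin is too narrow for some kinds of joining, though, whose correction is only about 15 kcal/mol. In this one class 384 steps are counted: median correction +20.0 kcal/mol, four fifths of them between +18.5 kcal/mol and +21.5 kcal/mol; this step's own correction lies inside that range. On a further step of the class the estimate of the reaction energy in free energy is its electronic reaction energy plus 20.0 kcal/mol, give or take 1.5 kcal/mol, as far as that range reaches from the median; the margins told here describe the correction's spread, not the reaction energy's accuracy. For this step the coarser estimate is -97.7 kcal/mol, the computed value -97.0 kcal/mol: 0.7 kcal/mol away, inside the coarser rule's margin of 2.0 kcal/mol. By the class's median, -115.8 kcal/mol plus 20.0 kcal/mol, the estimate for this step is -95.8 kcal/mol: a gap of 1.2 kcal/mol to the computed -97.0 kcal/mol, inside the class's margin of 1.5 kcal/mol; the nearer estimate is the coarser one.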